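Here is the step as drawn: `O=C[C@@H]1[C@@H](c2ccco2)[C@H:2]2[CH:3]=[CH:1][C@@H:9]1[C:7](=O)[O:6]2>>O=[C:7]=[O:6].O=C[C@@H]1[C@@H](c2ccco2)[CH:2]=[CH:3][CH:1]=[CH:9]1`. Look first at what sits on the reacting atoms. C2 carries the ring oxygen O6 and C9 carries the carbonyl carbon C7. O6 and C7 are joined to each other, so a lactone bridge spans the ring. Next to C9 stands the carbon with the aldehyde group, and next to C2 stands the carbon with the furan ring. Neither group sits on a reacting atom itself. Between C2 and C9 lies the double bond C1-C3.

What has to change? C9-C7 breaks and C2-O6 breaks, so the bridge leaves as carbon dioxide, and O6-C7 rises to a double bond. In the ring, C1-C3 drops to a single bond, while C9-C1 and C3-C2 rise to double bonds. You are left with a ring that has two double bonds in a row and still carries both groups. The step drawn here, read from left to right, is a retro-Diels-Alder loss of carbon dioxide from the bicyclic adduct of a 2-pyrone and an alkene.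

What would you expect from the structures alone? The forecaster reasoned that the two strong carbon-oxygen double bonds of carbon dioxide would more than repay the two bonds lost. It thought the conjugation in the new diene would add further stabilisation. Both points should make the step exothermic. It expected the step to cost a climb all the same, since two bonds should break at once.

Now to the numbers. For what follows, unless something else is named, an energy here is an electronic energy at ωB97M-V/def2-TZVP on geometries from B3LYP-D3(BJ)/def2-SVP in the gas phase and a barrier is counted from the reactant at its lowest located minimum.

How high is the saddle point, then? The calculation gives a barrier that comes to 38.3 kcal/mol above the reactant at its lowest located minimum, in electronic energy at ωB97M-V/def2-TZVP//B3LYP-D3(BJ)/def2-SVP in the gas phase. The blind forecast of 31.0 kcal/mol for the barrier in electronic energy above the reactant at its lowest located minimum at ωB97M-V/def2-TZVP//B3LYP-D3(BJ)/def2-SVP in the gas phase proved 7.3 kcal/mol too low.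

What if you leave the bare electronic energy behind? The first stop is a barrier that comes to 35.7 kcal/mol above the reactant at its lowest located minimum, in electronic energy with zero-point energy at ωB97M-V/def2-TZVP//B3LYP-D3(BJ)/def2-SVP in the gas phase. Then comes a barrier that comes to 36.1 kcal/mol above the reactant at its lowest located minimum, in enthalpy at ωB97M-V/def2-TZVP//B3LYP-D3(BJ)/def2-SVP in the gas phase. The third stop is a barrier that comes to 35.2 kcal/mol above the reactant at its lowest located minimum, in free energy (harmonic, 1 atm) at ωB97M-V/def2-TZVP//B3LYP-D3(BJ)/def2-SVP in the gas phase. Handling the low modes differently leads to a barrier that comes to 35.3 kcal/mol above the reactant at its lowest located minimum, in free energy (low modes after Grimme, 1 atm) at ωB97M-V/def2-TZVP//B3LYP-D3(BJ)/def2-SVP in the gas phase. The standard state of a free energy is the reference condition in which each species is taken to stand, a fixed pressure for a gas or a fixed concentration for a dissolved species. Changing that reference brings you to a barrier that comes to 35.3 kcal/mol above the reactant at its lowest located minimum, in free energy (low modes after Grimme, 1 M) at ωB97M-V/def2-TZVP//B3LYP-D3(BJ)/def2-SVP in the gas phase.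

From where is the climb counted? The minimum at the reactant end of the path is a starting point of its own, and from it you find a barrier that comes to 38.3 kcal/mol above the minimum at the reactant end of the path, in electronic energy at ωB97M-V/def2-TZVP//B3LYP-D3(BJ)/def2-SVP in the gas phase.

Where does the step lead? The path ends with a reaction energy that comes to -5.7 kcal/mol between the minima at the two ends of the path, in electronic energy at ωB97M-V/def2-TZVP//B3LYP-D3(BJ)/def2-SVP in the gas phase. It also shows a reaction energy that comes to -8.6 kcal/mol between the minima at the two ends of the path, in electronic energy at B3LYP-D3(BJ)/def2-SVP in the gas phase. The step delivers a reaction energy that comes to -3.1 kcal/mol between the separate, relaxed molecules of the two sides, in electronic energy at ωB97M-V/def2-TZVP//B3LYP-D3(BJ)/def2-SVP in the gas phase. The blind forecast of -24.0 kcal/mol for the reaction energy in electronic energy between the separate, relaxed molecules of the two sides at ωB97M-V/def2-TZVP//B3LYP-D3(BJ)/def2-SVP in the gas phase proved 20.9 kcal/mol too low.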